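Picture what the forecaster had to work with: the drawn reactant `C=[C:6]([O:3]C)/[C:8](N)=[CH:7]/N`, the drawn product `C=[C:6]=[C:8](N)[CH:7](N)[O:3]C`, and the list of bonds that change. What was hidden? Every number of the calculation.

Read the structures yourself. In the reactant the methoxy oxygen O3 is bonded to C6, and C6 also bears a terminal methylene group. C8 stands between C6 and C7 and bears an amino group; C7 bears the other amino group. In the product O3 is bonded to C7. So C6-O3 breaks and C7-O3 forms. C8-C7 drops to a single bond, and C6-C8 rises to a double bond. That leaves C6 doubly bonded on both sides in the product. Which atoms make up the ring at the saddle point? O3, C6, C8 and C7, four in all.

Now the forecast. The forecaster reasoned that O3 would have to bridge C6 and C7 at once, so that both carbon-oxygen bonds should be long and partial. It expected the breaking bond to be the shorter of the two. The forecaster thought that a shift of oxygen in so small a ring should be costly. It reasoned that the two amino groups would feed electrons into the carbon frame, and that O3 would take up negative charge while the three carbons would behave like a stabilised cation. The forecaster held that this separation of charge should bring the barrier down from what a shift without such groups would need. As for position, the guess was a central transition state.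

What does the calculation give for the geometry? The saddle point shows 2.05 Å for C7-O3 and 2.00 Å for C6-O3 at the transition state. Before you look at how much bonding is left, note the convention: the charges are IAO charges and the bond orders are of Wiberg's kind, in the IAO basis, at B3LYP-D3(BJ)/def2-SVP on the data set's geometries. The calculation gives C7-O3 with a bond order of 0.35 at the transition state and C6-O3 with a bond order of 0.36. In the carbon frame it finds C8-C7 with a bond order of 1.13 and C6-C8 with a bond order of 1.59. On how far each carbon-oxygen bond has come: C7-O3 has made 35% of its change in bond order, and C6-O3 has made 67% of its change in bond order. On the mean of the two: on average the two forming and breaking bonds stand at 51% of their change in bond order. Where does the charge sit? The calculation puts O3 with a charge of -0.52 e, beside C7 with a charge of 0.14 e and C6 with a charge of 0.13 e.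

Now you need energies, and a convention for them: what follows is electronic energy at B3LYP-D3/TZVP in the gas phase wherever nothing else is named, with each barrier counted from the reactant as the data set optimised it on its own. The energies are the RGD1 data set's own, at B3LYP-D3/TZVP; the set assigned the saddle point to this reaction with a trained classifier and reports no path followed from it at a DFT level; bond orders and charges are ours, at B3LYP-D3(BJ)/def2-SVP on the data set's geometries. How high is the saddle point? The calculation gives a barrier of 62.5 kcal/mol in electronic energy at B3LYP-D3/TZVP in the gas phase (above the reactant as the data set optimised it on its own). For the two sides it gives a reaction energy of 18.5 kcal/mol in electronic energy at B3LYP-D3/TZVP in the gas phase (between the molecules of the two sides, each as the data set optimised it on its own). For the back reaction it gives a reverse barrier of 44.0 kcal/mol in electronic energy at B3LYP-D3/TZVP in the gas phase (above the product as the data set optimised it on its own).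

The verdicts come next, guess by guess. On one carbon-oxygen distance: the blind forecast of 2.10 Å for C7-O3 at the transition state came out 0.05 Å too long, which counts as a hit. On the other carbon-oxygen distance: the forecast of 2.00 Å for C6-O3 came out exactly right, which counts as a hit. On the position of the saddle point: the blind forecast that the transition state would be central holds: this is a central transition state. On the height: the blind forecast of 36.0 kcal/mol for the barrier in electronic energy at B3LYP-D3/TZVP in the gas phase (above the reactant as the data set optimised it on its own) came out 26.5 kcal/mol too low.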